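Bonds to make and break in `N[C:7](N)=[CH:3]C[NH:5][C:2](=O)O>>N[C:7](N)([C:2](=O)O)[CH:3]1C[NH:5]1`: C2-C7 and N5-C3 form, N5-C2 breaks, and C7-C3 drops to a single bond. A carbon-carbon bond forms, a carbon-nitrogen bond forms, a carbon-nitrogen bond breaks and a carbon-carbon double bond becomes a single bond: this pattern the step shares with the other members of its class, steps that start from one molecule, all from two public data sets, all recomputed alike. The class takes in which changing bonds share an atom and leaves out all else in a structure; in size the members go up to 10 non-hydrogen atoms. The reactant is an open chain with no ring in it. At one end stands C7, which carries two amino groups and is double-bonded to C3. C3 bears one hydrogen and a methylene group, and that methylene leads on to N5. N5 carries one hydrogen, and its other neighbour is C2, the carbon of a carbamic acid group: C2 bears a carbonyl oxygen and a hydroxyl group. At the saddle point the reacting atoms form a ring of four atoms: C2, C7, C3 and N5. New in the product `N[C:7](N)([C:2](=O)O)[CH:3]1C[NH:5]1` is a three-membered aziridine ring made of C3, the methylene carbon and N5. N5 now bears C3, the methylene carbon and its hydrogen. C3 bears N5, the methylene carbon, C7 and a hydrogen. C7 bears two amino groups, C3 and C2, and C2 now heads a carboxylic acid group on that carbon. Both barriers are electronic energies in the gas phase, counted from the minimum at the reactant end of the path, on geometries from B3LYP-D3(BJ)/def2-SVP. This step's barrier reads 84.4 kcal/mol at B3LYP-D3(BJ)/def2-SVP and 81.8 kcal/mol at ωB97M-V/def2-TZVP, a move by -2.6 kcal/mol. Over 182 steps of the class, computed alike, that change has a median of -1.7 kcal/mol; its middle eight tenths run from -3.8 kcal/mol to +2.4 kcal/mol: this step lies inside that span. The class's median move, -1.7 kcal/mol, is smaller than the allowance, so it is the allowance that counts; for a next step of this class computed alike, add the class's median to its barrier at B3LYP-D3(BJ)/def2-SVP and allow 4.1 kcal/mol either way for the barrier at ωB97M-V/def2-TZVP: in the class itself that held for eight of ten or more of the steps. Taken as it is, this step's barrier at B3LYP-D3(BJ)/def2-SVP misses the one at ωB97M-V/def2-TZVP by 2.6 kcal/mol; with the median added the sum reads 82.7 kcal/mol and misses by 0.9 kcal/mol: within the allowance. This step is one of the 182 steps counted.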